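Student: If I change the level of theory, how much does the barrier of this step change?

Tutor: Begin with the ring of atoms in which the bonds change. Read the step as drawn: `[CH:9]#[N+:1][O-:3].CN(C)[C:4]#[C:2]C>>CN(C)[c:4]1[o:3][n:1][cH:9][c:2]1C`. At the saddle point the reacting atoms C9, N1, O3, C4 and C2 form a ring of five atoms.

As drawn, from left to right, this step is a 1,3-dipolar cycloaddition of a nitrile oxide to an alkyne.

On the left, the nitrile oxide `[CH:9]#[N+:1][O-:3]` has C9, bearing its hydrogen, joined to N1, and N1 joined to O3. N1 carries the formal positive charge and O3 the negative one. In the alkyne `C[C:2]#[C:4]N(C)C`, C4 bears the dimethylamino group and C2 bears the methyl group. Two bonds form: C9-C2 and O3-C4. The drawn product keeps N1 bonded to both C9 and O3, so a ring closes, with the methyl group still on C2 and the dimethylamino group still on C4.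

The saddle point and the minima on both sides were optimised at B3LYP-D3(BJ)/def2-SVP. Every other level is a single point on those structures. Two questions are open. How high is the barrier at each level? How far does each value stand from the one at the geometry's own level?

Unless something else is named, barriers are counted from the complex of the two partners and given in electronic energy, in the gas phase, at B3LYP-D3(BJ)/def2-SVP. On that footing the step has a barrier that comes to 11.7 kcal/mol above the complex of the two partners, in electronic energy at B3LYP-D3(BJ)/def2-SVP in the gas phase. The first single point, at B3LYP/6-31G(d), brings a barrier that comes to 9.8 kcal/mol above the complex of the two partners, in electronic energy at B3LYP/6-31G(d)//B3LYP-D3(BJ)/def2-SVP in the gas phase. Next, the same structures carry a barrier that comes to 11.3 kcal/mol above the complex of the two partners, in electronic energy at PBE0-D3(BJ)/def2-TZVP//B3LYP-D3(BJ)/def2-SVP in the gas phase. The third single point yields a barrier that comes to 15.5 kcal/mol above the complex of the two partners, in electronic energy at M06-2X/6-311+G(d,p)//B3LYP-D3(BJ)/def2-SVP in the gas phase. The fourth yields a barrier that comes to 14.5 kcal/mol above the complex of the two partners, in electronic energy at ωB97X-D/6-311+G(d,p)//B3LYP-D3(BJ)/def2-SVP in the gas phase.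

Now the whole step, from one end of the path to the other. The geometry's own level assigns it a reaction energy that comes to -77.4 kcal/mol between the minima at the two ends of the path, in electronic energy at B3LYP-D3(BJ)/def2-SVP in the gas phase. The first two single points give a reaction energy that comes to -81.0 kcal/mol between the minima at the two ends of the path, in electronic energy at B3LYP/6-31G(d)//B3LYP-D3(BJ)/def2-SVP in the gas phase and a reaction energy that comes to -83.9 kcal/mol between the minima at the two ends of the path, in electronic energy at PBE0-D3(BJ)/def2-TZVP//B3LYP-D3(BJ)/def2-SVP in the gas phase. The other two give a reaction energy that comes to -80.5 kcal/mol between the minima at the two ends of the path, in electronic energy at M06-2X/6-311+G(d,p)//B3LYP-D3(BJ)/def2-SVP in the gas phase and a reaction energy that comes to -81.6 kcal/mol between the minima at the two ends of the path, in electronic energy at ωB97X-D/6-311+G(d,p)//B3LYP-D3(BJ)/def2-SVP in the gas phase.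

That leaves your question itself, taken level by level in the same sequence. To start, in electronic energy in the gas phase, the change from B3LYP-D3(BJ)/def2-SVP to B3LYP/6-31G(d)//B3LYP-D3(BJ)/def2-SVP lowers the barrier, counted from the complex of the two partners, by 1.9 kcal/mol. For the second level, in electronic energy in the gas phase, the change from B3LYP-D3(BJ)/def2-SVP to PBE0-D3(BJ)/def2-TZVP//B3LYP-D3(BJ)/def2-SVP moves the barrier, counted from the complex of the two partners, by 0.4 kcal/mol: the two values count as about the same. Turning to the third, in electronic energy in the gas phase, the change from B3LYP-D3(BJ)/def2-SVP to M06-2X/6-311+G(d,p)//B3LYP-D3(BJ)/def2-SVP raises the barrier, counted from the complex of the two partners, by 3.8 kcal/mol. And for the fourth, in electronic energy in the gas phase, the change from B3LYP-D3(BJ)/def2-SVP to ωB97X-D/6-311+G(d,p)//B3LYP-D3(BJ)/def2-SVP raises the barrier, counted from the complex of the two partners, by 2.8 kcal/mol.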